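How do I read this step, from the open molecule on the left to the ring on the right?

Take the drawing and look at the groups around the atoms that react: `CO[C:7](=[O:1])[CH-:5][N+:9]#[C:4]c1ccc(C(F)(F)F)cc1>>CO[c:7]1[o:1][c:4](-c2ccc(C(F)(F)F)cc2)[n:9][cH:5]1`.

The step drawn here, read from left to right, is a ring closure of a C-acyl nitrile ylide to an oxazole.

One end of the ylide is C4, which bears a phenyl ring with a trifluoromethyl group in the para position. The other end is a methyl ester, with C7 as its carbonyl carbon and O1 as its carbonyl oxygen. Between these two ends stand C5, which carries one hydrogen and the formal negative charge, and N9, which carries the formal positive charge and a triple bond to C4. The left side is therefore a single open-chain molecule with two opposite formal charges on neighbouring atoms.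

The right side is also a single molecule: an oxazole, a five-membered ring with one oxygen and one nitrogen, and with no formal charge. Its ring runs O1, C4, N9, C5, C7 and back to O1.

The new bond is C4-O1, which forms between the carbon bearing the aryl ring and the carbonyl oxygen and closes the ring. No bond between two atoms is gone on the product side; the other changes are changes of multiplicity. With the ring drawn in localised double bonds, C7-O1 drops to a single bond, C5-C7 rises to a double bond, and C4-N9 drops from a triple to a double bond.

The geometries, the harmonic frequencies and the energies all come from one level, B3LYP-D3(BJ)/def2-SVP in the gas phase; both reaction energies are taken between the reactant and the product, each at its lowest located minimum, the reactant side's energy being taken off the product side's; the class is one in which one molecule becomes another.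

The electronic reaction energy of this step, -23.8 kcal/mol, becomes -21.9 kcal/mol with zero-point energy: the correction amounts to +1.9 kcal/mol.

Every vibration keeps some energy even at absolute zero, its zero-point energy, and the correction is the change of that energy; as many molecules leave as entered, and what changes is how stiff the vibrations are.

Over 17,607 computed steps of every class in which one molecule becomes another (up to 26 non-hydrogen atoms), the corrections have 0.0 kcal/mol as their median, and four in five of them lie from -0.9 kcal/mol to +1.9 kcal/mol; a step of an unknown class can go by the rule by the count of molecules: its electronic reaction energy alone, with a margin of 1.9 kcal/mol.

In this class by itself 54 steps are counted: a median correction of +2.2 kcal/mol, with four in five from +1.8 kcal/mol to +2.5 kcal/mol; this step's own correction lies inside that range.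

The class's own rule puts the reaction energy with zero-point energy of a further step of the class at its electronic reaction energy plus 2.2 kcal/mol, margin 0.4 kcal/mol, that range's farthest reach from its median, which covers at least four in five of the counted steps; neither margin says how accurate a reaction energy is at this level: each measures the spread of the correction.

Worked on this step, the rule by the count of molecules keeps -23.8 kcal/mol; the calculation has -21.9 kcal/mol; the two lie 1.9 kcal/mol apart, inside the count's margin of 1.9 kcal/mol.

With the class known, -23.8 kcal/mol plus 2.2 kcal/mol comes to -21.6 kcal/mol, which leaves 0.3 kcal/mol to the computed -21.9 kcal/mol, inside the class's margin of 0.4 kcal/mol; the nearer estimate is the class's.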